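How high is the barrier when the dimethylaminomethyl radical adds to this substrate, and how long is the forming bond at the transition state?

Let us begin with what the forecaster could see: the structures, the bonds that change, the level, the medium and the question. It could see no number of the calculation. The step, with labels on the reacting atoms, is `[C:1](C(OCC)=O)(C[C@](C(OCC)=O)(O)C(F)(F)F)=[CH2:4].C[N:8]([CH2:5])C>>[CH2:4]([C:1](C(=O)OCC)C[C@](O)(C(F)(F)F)C(OCC)=O)[CH2:5][N:8](C)C`.

As drawn, the step is an addition of a carbon radical to the unsubstituted end of an alkene that bears a carbonyl group.

Read the drawing slowly. The radical carbon is C5, and it is bonded to N8, which carries two methyl groups. The alkene joins C1 to the methylene carbon C4. C1 carries an ester group and a methylene linker to the carbon that bears the hydroxyl group, the trifluoromethyl group and a second ester group. The new bond is C4-C5, C4-C1 falls to a single bond, and in the product the radical centre is C1.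

Now the reasoning made from that alone. The forecaster reasoned that the ester group next to C1 would stabilise the new radical, and it expected a strongly exothermic step. The forecaster argued that the nitrogen lone pair would make the attacking radical strongly nucleophilic. It expected the ester group to lower the acceptor orbital of the alkene and to place a large coefficient on C4. The forecaster expected charge transfer from the amine fragment into the acrylate unit to stabilise the transition state. The forecaster judged that the exothermicity and this polar help would give an early transition state with a long forming bond.

For the barrier, the forecaster pictured the two partners bound in gas phase by dispersion and by a weak contact from the hydroxyl group to the amine nitrogen or a carbonyl oxygen. It reasoned that the trifluoromethyl group would make that hydroxyl group more acidic. It expected some of this binding to be lost at the transition state, and it judged that the loss would raise the barrier.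

Now to the calculation. Barriers start from the complex of both partners, as gas-phase electronic energy. OrbMol v2 (a neural network potential) yielded the coordinates and energies.

The step has a barrier of 2.0 kcal/mol. The blind guess of 6.0 kcal/mol for the barrier lies 4.0 kcal/mol over the calculated value. For the step as a whole, the two sides differ by a -22.2 kcal/mol reaction energy between the minima at either end. A single arrangement and conformer of the partners was followed, and a lower one may exist.

Next, the geometries. The alkene unit shows C4-C1 measuring 1.33 Å at the start of the path, a C4-C1 distance of 1.35 Å in the transition state and a C4-C1 distance of 1.48 Å in the path's last minimum. On the amine side, the radical shows N8-C5 of length 1.38 Å at the start of the path, an N8-C5 distance of 1.36 Å in the transition state and an N8-C5 distance of 1.44 Å at the end of the path. The new bond itself shows C4-C5 measuring 1.56 Å at the end of the path and a C4-C5 distance of 2.43 Å at the transition state. The forecast of 2.37 Å for C4-C5 is 0.06 Å shorter than the calculated value. The potential approximates ωB97M-V/def2-TZVPD.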